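`N#[C:5][CH2:7][C:6]1([OH:9])CC1`

Notes to self on the bonds, by label. O9-C5 forms. C7-C5 breaks, and O9-C6 breaks. C6-C7 rises to a double bond. That is the whole bookkeeping of `N#[C:5][CH2:7][C:6]1([OH:9])CC1>>C1C[C:6]1=[CH2:7].N#[C:5][OH:9]`.

Reading the starting structure `N#[C:5][CH2:7][C:6]1([OH:9])CC1`: C6 is a carbon of a three-membered ring and carries the hydroxyl oxygen O9 as well as the methylene carbon C7. C7 in turn holds the cyano carbon C5. So O9 and C5 are joined through C6 and C7, and the hydroxyl group has to change places: off C6, onto C5. What remains of the carbon skeleton is `[CH2:7]=[C:6]1CC1`, with the three-membered ring still there as drawn and a methylene end on C6. The other fragment is `N#[C:5][OH:9]`, where the cyano carbon now carries the hydroxyl group. At the saddle point the reacting atoms O9, C6, C7 and C5 form a ring of four atoms.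

The saddle point and the minima on both sides of it were optimised at B3LYP-D3(BJ)/def2-SVP in the gas phase. Every other level below is a single point on those same structures.

Questions to keep open while reading on. How high is the barrier for swapping two bonds through such a ring? How far does the number differ between the levels? What does the dispersion term do to it?

Convention before any energy: unless something else is named, an energy here is an electronic energy at B3LYP-D3(BJ)/def2-SVP in the gas phase, and a barrier is counted from the minimum at the reactant end of the path.

Shifts before absolute values, starting with the dispersion term. In the calculation, at B3LYP-D3(BJ)/def2-SVP, in electronic energy, the D3(BJ) dispersion term moves the barrier, counted from the minimum at the reactant end of the path, by 0.2 kcal/mol, which counts as about the same.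

Two levels remain. For this saddle point, going from B3LYP-D3(BJ)/def2-SVP to M06-2X/def2-TZVP//B3LYP-D3(BJ)/def2-SVP, in electronic energy in the gas phase, raises the barrier, counted from the minimum at the reactant end of the path, by 9.3 kcal/mol. For the remaining level, going from B3LYP-D3(BJ)/def2-SVP to ωB97M-V/def2-TZVP//B3LYP-D3(BJ)/def2-SVP, in electronic energy in the gas phase, raises the barrier, counted from the minimum at the reactant end of the path, by 7.0 kcal/mol.

Now the barriers themselves, in the same order of levels. As computed, the barrier in electronic energy above the minimum at the reactant end of the path in the gas phase, always with the saddle point and the minima on both sides as optimised at B3LYP-D3(BJ)/def2-SVP, comes to 86.0 kcal/mol at B3LYP-D3(BJ)/def2-SVP, 85.8 kcal/mol at B3LYP/def2-SVP, 95.3 kcal/mol at M06-2X/def2-TZVP and 93.0 kcal/mol at ωB97M-V/def2-TZVP.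

The reaction energies get their own paragraph, and here the question is where the pair of products lies against the starting alcohol. The geometry's own level yields a reaction energy in electronic energy between the minima at the two ends of the path at B3LYP-D3(BJ)/def2-SVP in the gas phase that comes to 41.8 kcal/mol. With the dispersion term left out the result is a reaction energy in electronic energy between the minima at the two ends of the path at B3LYP/def2-SVP//B3LYP-D3(BJ)/def2-SVP in the gas phase that comes to 40.3 kcal/mol. The third level comes with a reaction energy in electronic energy between the minima at the two ends of the path at M06-2X/def2-TZVP//B3LYP-D3(BJ)/def2-SVP in the gas phase that comes to 43.6 kcal/mol. The fourth level has a reaction energy in electronic energy between the minima at the two ends of the path at ωB97M-V/def2-TZVP//B3LYP-D3(BJ)/def2-SVP in the gas phase that comes to 44.6 kcal/mol.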